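`COC(=O)[N-:5]/[N+:7](C)=[N:9]/C.CS[C:8]#[C:6]C`

The ring in which the bonds change holds five atoms at the saddle point, N5, N7, N9, C6 and C8, and the step that closes it is drawn as `COC(=O)[N-:5]/[N+:7](C)=[N:9]/C.CS[C:8]#[C:6]C>>COC(=O)[N:5]1[N:7](C)[N:9](C)[C:6](C)=[C:8]1SC`. The step drawn here, read from left to right, is a 1,3-dipolar cycloaddition of an azimine to an alkyne. What can be read off the drawing with certainty? In the azimine `C/[N:9]=[N+:7](\C)[N-:5]C(=O)OC`, N5 carries the ester group and the negative charge, N7 carries a methyl group and the positive charge, and N9 carries the other methyl group. In the alkyne `C[C:6]#[C:8]SC`, C6 bears a methyl group and C8 bears the methylthio group. Two bonds form, N9-C6 and N5-C8, and they close the new ring of the product. N9-N7 drops to a single bond. C6-C8, a triple bond in the alkyne, is a double bond in the product.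

None of that says what the step costs. How high does the saddle point stand above the two separated molecules, what energy lies between the two sides, and how much do these figures hang on the level of theory? The structures come first: the saddle point and the minima on both sides were optimised at B3LYP-D3(BJ)/def2-SVP, and every other level here is a single point on those geometries. Energies are given in electronic energy at B3LYP-D3(BJ)/def2-SVP in the gas phase, unless something else is named, and a barrier is counted from the separated molecules. With those structures the calculation finds a barrier of 5.6 kcal/mol in electronic energy above the separated molecules at B3LYP-D3(BJ)/def2-SVP in the gas phase. For the whole step, from the reactants to the product, it arrives at a reaction energy in electronic energy between the separate, relaxed molecules of the two sides at B3LYP-D3(BJ)/def2-SVP in the gas phase that comes to -63.7 kcal/mol.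

Is that barrier a figure of the step alone, or does it hang on the level? The test needs the same structures at other levels. Take first ωB97X-D/def2-SVP, which keeps the basis set and exchanges the functional. For the saddle point, these single points yield a barrier of 10.1 kcal/mol in electronic energy above the separated molecules at ωB97X-D/def2-SVP//B3LYP-D3(BJ)/def2-SVP in the gas phase. For the two sides, they yield a reaction energy in electronic energy between the separate, relaxed molecules of the two sides at ωB97X-D/def2-SVP//B3LYP-D3(BJ)/def2-SVP in the gas phase that comes to -69.1 kcal/mol. Going from B3LYP-D3(BJ)/def2-SVP to ωB97X-D/def2-SVP//B3LYP-D3(BJ)/def2-SVP, in electronic energy in the gas phase, raises the barrier, counted from the separated molecules, by 4.5 kcal/mol.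

What happens to the number with the other basis set? Next comes ωB97X-D/6-311+G(d,p), with the same functional. Its single points on the saddle point and the minima yield a barrier of 12.7 kcal/mol in electronic energy above the separated molecules at ωB97X-D/6-311+G(d,p)//B3LYP-D3(BJ)/def2-SVP in the gas phase. Between the two sides stands a reaction energy in electronic energy between the separate, relaxed molecules of the two sides at ωB97X-D/6-311+G(d,p)//B3LYP-D3(BJ)/def2-SVP in the gas phase that comes to -61.8 kcal/mol. Going from B3LYP-D3(BJ)/def2-SVP to ωB97X-D/6-311+G(d,p)//B3LYP-D3(BJ)/def2-SVP, in electronic energy in the gas phase, raises the barrier, counted from the separated molecules, by 7.1 kcal/mol.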